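`Brc1ccc([CH2:8][OH:6])cc1.[CH2:4]=[O:9]>>Brc1ccc([CH:8]=[O:6])cc1.[OH:9][CH3:4]`

`Brc1ccc([CH2:8][OH:6])cc1.C[CH:4]=[O:9]>>Brc1ccc([CH:8]=[O:6])cc1.C[CH2:4][OH:9]`

As drawn, from left to right, either reaction is an uncatalysed transfer of two hydrogens from an alcohol to a carbonyl group.

Both reactions start from the same alcohol, a benzyl alcohol with a bromine on the ring carbon opposite the side chain. Its carbon C8 carries the hydroxyl oxygen O6, which holds H6, and also the hydrogen H8. The partner is an aldehyde, with the carbonyl carbon C4 double-bonded to the oxygen O9. In the hydrogen member that aldehyde is formaldehyde; in the methyl member it is acetaldehyde. The bond changes are the same in both reactions. H8 moves from C8 to C4: H8-C8 breaks and H8-C4 forms. H6 moves from O6 to O9: O6-H6 breaks and H6-O9 forms. C8-O6 rises to a double bond, and C4-O9 drops to a single bond. The one change between the two reactions is the group on C4: the hydrogen member has a hydrogen there, and the methyl member has a methyl group in its place. That group sits directly on C4, a reacting atom that gains a bond to the former H8. Both reactions give the same aromatic aldehyde, a benzaldehyde with the bromine opposite the carbonyl group. The second product is methanol in the hydrogen member and ethanol in the methyl member.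

Both media use one set of geometries, optimised in the gas phase; a gap is called only where it is larger than 1.0 kcal/mol; all barriers here are electronic energies from one level, B3LYP-D3(BJ)/def2-SVP; both members' barriers are counted from the separated molecules. The hydrogen member comes to a barrier of 15.1 kcal/mol in the gas phase, the methyl member to one of 17.4 kcal/mol; the hydrogen member's is the lower by 2.3 kcal/mol. In a conductor-like polarizable continuum model of toluene the calculation gives 16.1 kcal/mol for the hydrogen member and 18.8 kcal/mol for the methyl member; the gap is 2.7 kcal/mol, and the lower barrier is the hydrogen member's. Going from the gas phase to the conductor-like model of toluene, the barrier of the hydrogen member moves by +1.0 kcal/mol, that of the methyl member by +1.4 kcal/mol; the methyl member's barrier less the hydrogen member's makes a gap of +2.3 kcal/mol before the change and of +2.7 kcal/mol after, a move of 0.4 kcal/mol. For the 251 pairs counted in this class, which 227 reactions make up, by size, the median move is 1.4 kcal/mol for a barrier and 0.2 kcal/mol for a gap, and eight gaps of ten move by 0.5 kcal/mol or less; of the 135 pairs whose gap is called in the gas phase, the order in the conductor-like model of toluene is the same in 120, the reverse in none and too close to call in 15; this pair is one of those counted. With a further pair of the class in view, the gap in the conductor-like model of toluene is usually found within 0.5 kcal/mol of the gap in the gas phase; a single barrier is another matter: its median move, 1.4 kcal/mol, is at least twice the gap's, 0.2 kcal/mol; these numbers leave aside how near the continuum model comes to the truth. With 0.4 kcal/mol, the move of this pair's gap lies within the allowance of 0.5 kcal/mol; the pair's order holds: the hydrogen member has the lower barrier in the gas phase and in the conductor-like model of toluene.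

How often such an estimate holds was counted on some computed cases of the class; for further cases it may hold less often.

The gas-phase barriers are better taken from ωB97M-V/def2-TZVP, which on the same geometries gives 24.4 kcal/mol for the hydrogen member and 26.7 kcal/mol for the methyl member.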